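The groups at the reacting atoms can be read from the step as drawn, `CC(=O)c1ccc(/[N:9]=[CH:2]/[C:8](C(F)(F)F)=[N+:4]=[N-:7])cc1>>CC(=O)c1ccc(-[n:9]2[cH:2][c:8](C(F)(F)F)[n:4][n:7]2)cc1`. The step drawn here, read from left to right, is a ring closure of an alpha-diazoimine to a 1,2,3-triazole.

The reactant is one open-chain molecule, and the reacting atoms lie in a single chain of five: N9, C2, C8, N4, N7. N9 is the imine nitrogen. It carries a benzene ring, and that ring bears an acetyl group para to N9. A double bond joins N9 to C2, the imine carbon, whose one substituent besides C8 is a hydrogen atom. C8 is the diazo carbon. It carries the trifluoromethyl group, has a single bond to C2 and has a double bond to N4. N4 bears a formal positive charge. N7, the terminal nitrogen of the diazo group, bears a formal negative charge and has no substituent. The molecule is neutral overall, and one molecule stands on each side of the arrow, with the same atoms in both.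

N9 and N7 are the two ends of the chain, and they must join. N9-N7 forms, the one new bond of the step. N9-C2 and C8-N4 drop to single bonds, and C2-C8 rises to a double bond. The triazole ring has five members, three nitrogen atoms and two carbon atoms. In it, N9 bears the benzene ring, C2 the hydrogen atom and C8 the trifluoromethyl group, while N4 and N7 bear no substituent and no formal charge.

One level throughout, B3LYP-D3(BJ)/def2-SVP, geometries and harmonic frequencies included; 298.15 K, an ideal gas at 1 atm; in this class one molecule passes through the saddle point; each barrier is taken from the minimum at the reactant end of the path. A free energy of activation holds more than the electronic barrier: the changes in zero-point energy and thermal enthalpy, and the entropy change times minus the temperature. This step's correction, +0.4 kcal/mol, is the barrier in free energy, 6.4 kcal/mol, less the electronic barrier, 6.0 kcal/mol. By itself the entropy term is +1.3 kcal/mol: on one molecule's way to the saddle point, translation and nearly all rotation stay as they were. Four in five of 39 counted steps of the class show a correction from +0.2 kcal/mol to +1.1 kcal/mol, median +0.8 kcal/mol; this step's correction lies inside that range. With only the electronic barrier of a further step in hand: add 0.8 kcal/mol, keep 0.6 kcal/mol as margin; at least four of five counted steps lay inside. Here: 6.8 kcal/mol by the sum, 6.4 kcal/mol by the calculation: 0.4 kcal/mol apart, inside the margin.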